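Three bonds have to change in `CCOC(=O)[CH2:2][C:3](C)(C)[N+:7](=[O:5])[O-:9]>>CCOC(=O)[CH:2]=[C:3](C)C.[N:7](=[O:5])[OH:9]`: H2-O9 has to form, while H2-C2 and C3-N7 have to break.

Let us read the left side together. C2 carries the ester group and two hydrogens, one of them H2. C3, its neighbour, carries two methyl groups and the nitro group. In that group N7 bears a formal positive charge, O9 bears a formal negative charge, and O5 is the doubly bound oxygen. So H2 has to pass from C2 to O9, an oxygen of the very group that leaves C3. On the right of the arrow, C2-C3 rises to a double bond, the ester group stays on C2, and N7 keeps both O5 and O9, with the former H2 now on O9. The step drawn here, read from left to right, is a five-centre loss of nitrous acid from a nitroalkane.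

Now we turn to the saddle point of this step. Its shape is s-cis: the oxygen of the ester carbonyl group lies on the same side of its bond to C2 as the forming double bond C2-C3. The saddle point and the minima on both sides were optimised at B3LYP-D3(BJ)/def2-SVP, and every other level we use here is a single point on those geometries.

That leaves us three questions for the board. What happens to the barrier when we keep those geometries and change the functional? What happens when we change the basis set too? And where does the reaction energy stand at each level?

The level is B3LYP-D3(BJ)/def2-SVP in the gas phase, the energies are given in electronic energy and a barrier is counted from the reactant at its lowest located minimum, unless something else is named.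

We start by swapping the functional and keeping the basis set. In the calculation, with B3LYP-D3(BJ)/def2-SVP as the reference, PBE0-D3(BJ)/def2-SVP//B3LYP-D3(BJ)/def2-SVP gives a barrier, counted from the reactant at its lowest located minimum, that is 2.1 kcal/mol higher, in electronic energy in the gas phase.

Now we change the basis set as well. On the same computed structures, with B3LYP-D3(BJ)/def2-SVP as the reference, PBE0-D3(BJ)/def2-TZVP//B3LYP-D3(BJ)/def2-SVP moves the barrier, counted from the reactant at its lowest located minimum, by no more than 0.4 kcal/mol, in electronic energy in the gas phase: the two values count as about the same.

With the shifts on the board, we write down the barriers themselves, in the same order of levels. As computed, level after level on the same structures (the saddle point and the minima on both sides, from B3LYP-D3(BJ)/def2-SVP), the barrier in electronic energy above the reactant at its lowest located minimum in the gas phase reads 38.9 kcal/mol at B3LYP-D3(BJ)/def2-SVP, 41.0 kcal/mol at PBE0-D3(BJ)/def2-SVP and 39.3 kcal/mol at PBE0-D3(BJ)/def2-TZVP.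

Now the two sides of the arrow, with `CCOC(=O)CC(C)(C)[N+](=O)[O-]` on the left and `CCOC(=O)C=C(C)C` and `O=NO` on the right. The geometry's own level gives a reaction energy that comes to 23.6 kcal/mol between the separate, relaxed molecules of the two sides, in electronic energy at B3LYP-D3(BJ)/def2-SVP in the gas phase. With the functional swapped, the calculation has a reaction energy that comes to 28.7 kcal/mol between the separate, relaxed molecules of the two sides, in electronic energy at PBE0-D3(BJ)/def2-SVP//B3LYP-D3(BJ)/def2-SVP in the gas phase. With the basis set changed as well, we write down a reaction energy that comes to 22.5 kcal/mol between the separate, relaxed molecules of the two sides, in electronic energy at PBE0-D3(BJ)/def2-TZVP//B3LYP-D3(BJ)/def2-SVP in the gas phase.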